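Question: in the step `C#[C:1][C:6](=O)[NH:8][C:3](=O)O>>C#[C:1][C:3](=O)O.O=[C:6]=[NH:8]`, which bonds change at the labelled atoms, and what margin belongs on the barrier of a further step of its class?

In the reactant `C#[C:1][C:6](=O)[NH:8][C:3](=O)O`, C1 is the inner carbon of a terminal alkyne and is joined to the carbonyl carbon C6. C6 bears a doubly bonded oxygen and is joined to N8, a nitrogen with one hydrogen. N8 is joined on its other side to C3, which bears a doubly bonded oxygen and a hydroxyl group. The reactant is an open chain with a carbonyl group on each side of N8.

The steps of one class all share one pattern of changing bonds between the same elements; in this step a carbon-carbon bond forms, a carbon-carbon bond breaks, a carbon-nitrogen bond breaks and a carbon-nitrogen single bond becomes a double bond; the members are steps that start from one molecule, taken from two public data sets and computed anew. Membership goes by the changing bonds and by which of them share an atom, not by what else the molecule bears; the largest member has 10 non-hydrogen atoms.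

The C6-C1 bond breaks, the N8-C3 bond breaks and the C3-C1 bond forms, all in the same step, and N8-C6 rises to a double bond. At the saddle point C1, C6, N8 and C3 make up a ring of four atoms. The one molecule gives two products. In `C#[C:1][C:3](=O)O` the new C3-C1 bond makes C3 the carbon of a carboxylic acid on the alkyne. In `[NH:8]=[C:6]=O`, isocyanic acid, C6 bears two double bonds, one to its oxygen and one to N8.

One level throughout, B3LYP-D3(BJ)/def2-SVP, gas phase, geometries and harmonic frequencies included; in this class one molecule passes through the saddle point; each barrier is taken from the minimum at the reactant end of the path. Vibrations keep half a quantum each even at absolute zero: the zero-point energy; its change on the way to the saddle point goes into the barrier. The electronic barrier of this step, 77.9 kcal/mol, becomes 74.1 kcal/mol with zero-point energy: the correction amounts to -3.8 kcal/mol. Over 151 counted steps of the class: a median correction of -3.2 kcal/mol, -4.2 kcal/mol to -2.4 kcal/mol for four in five; this step's correction lies inside that range. With 3.2 kcal/mol taken off, the electronic barrier met the barrier with zero-point energy within 1.0 kcal/mol in at least four of five counted steps; the same serves for a further step of the class. Here: 74.7 kcal/mol with the median correction, 74.1 kcal/mol by the calculation: 0.6 kcal/mol apart, inside the margin.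

How often such an estimate holds was counted on some computed cases of the class; for further cases it may hold less often.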